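Given `C[C@H:8]([O:6]O)[C:1](O)=[O:5]>>C[C@H:8]1[O:5][C@@:1]1(O)[O:6]O`, in which C1-O6 and C8-O5 have to be made and C8-O6 has to be broken, what is the barrier of this step, where does it stand among steps of its kind, and what is to be allowed for on a next one? Sorted by what happens to the bonds, this step stands with steps that start from one molecule, from two public data sets, recomputed alike, in which likewise two carbon-oxygen bonds form, a carbon-oxygen bond breaks and a carbon-oxygen double bond becomes a single bond. For the class it counts which bonds change and which of them share an atom, nothing else in the molecule; no member has more than 10 non-hydrogen atoms. The reactant is a propanoic acid with a hydroperoxy group on its middle carbon. C8 is that carbon: it bears a methyl group, one hydrogen and O6, the inner oxygen of the hydroperoxy group, and it is joined to C1. C1 is the carboxyl carbon, with a hydroxyl group and the double bond to O5. The hydroperoxy group passes from C8 to C1 through O6, and C1-O5 drops to a single bond. At the saddle point the reacting atoms C1, O5, C8 and O6 form a ring of four atoms. The product, an isomer of the reactant, is an epoxide: its new ring of three atoms has O5 bridging C1 and C8. C1 now bears the hydroxyl group and the hydroperoxy group besides its ring bonds, and it is drawn as a new stereocentre. Gas phase, electronic energies, barriers from the minimum at the reactant end of the path; the geometries come from B3LYP-D3(BJ)/def2-SVP. This step's barrier reads 78.2 kcal/mol at B3LYP/def2-SVP and 78.3 kcal/mol at B3LYP-D3(BJ)/def2-SVP, a move by +0.1 kcal/mol. That move has a median of -0.2 kcal/mol in its class (72 steps computed alike) and runs from -0.8 kcal/mol to +0.4 kcal/mol in eight of ten: this step lies inside that span. The class's median move, -0.2 kcal/mol, is small: what counts on a next step of this class computed alike is the allowance: the barrier at B3LYP/def2-SVP with the median added came within 0.6 kcal/mol of the barrier at B3LYP-D3(BJ)/def2-SVP in eight of ten or more of these steps. Taken as it is, this step's barrier at B3LYP/def2-SVP misses the one at B3LYP-D3(BJ)/def2-SVP by 0.1 kcal/mol; the sum with the median, 78.0 kcal/mol, is 0.3 kcal/mol off, within the allowance; on this step the median added makes the miss larger, not smaller. The 72 steps counted include this step.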